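`CC[C:4](CC)=[O+:9][O-:1]`

Start with C4-O1 and C4-O9, the bonds to make and to change in `CC[C:4](CC)=[O+:9][O-:1]>>CC[C:4]1(CC)[O:9][O:1]1`. The step drawn here, read from left to right, is a closure of a carbonyl oxide to a dioxirane. You are looking at one molecule on each side of the arrow. What stands on the left? C4 carries two ethyl groups and a double bond to O9. O9 bears the formal positive charge and a single bond to O1, and O1, at the end of the chain, bears the formal negative charge. What must change? C4-O1 forms, and C4-O9 drops to a single bond. And on the right? A three-membered ring of C4, O9 and O1, in which C4 now bears four single bonds and neither oxygen bears a formal charge. Both barriers count from the reactant at its lowest located minimum, at B3LYP-D3(BJ)/def2-SVP in the gas phase, with geometries and harmonic frequencies of that level; in this class one molecule passes through the saddle point. Vibrations keep half a quantum each even at absolute zero: the zero-point energy; its change on the way to the saddle point goes into the barrier. For this step the calculation gives 24.2 kcal/mol in electronic energy and 23.4 kcal/mol with zero-point energy: its correction is -0.8 kcal/mol. The corrections of 32 counted steps of the class have a median of -0.9 kcal/mol; four fifths lie from -1.4 kcal/mol to -0.7 kcal/mol; the step told here lies inside that range. With only the electronic barrier of a further step in hand: take off 0.9 kcal/mol, keep 0.5 kcal/mol as margin; at least four of five counted steps lay inside. Tried on this step: 24.2 kcal/mol with 0.9 kcal/mol taken off comes to 23.3 kcal/mol; the calculation gives 23.4 kcal/mol: 0.1 kcal/mol off, inside the margin.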